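Student: For `CC(C)(C)[N+:7](=[CH2:5])[O-:8].FC(F)(F)[CH:4]=[CH2:3]>>CC(C)(C)[N:7]1[CH2:5][CH2:3][C@H:4](C(F)(F)F)[O:8]1`, what does "the barrier" mean, when one saddle point can carry several numbers?

Tutor: Start with the bonds. Two bonds form, C5-C3 and O8-C4. C5-N7 drops to a single bond, and C3-C4 drops to a single bond. Now see what each atom is. C5 is the methylene end of the nitrone, joined to N7, and N7 also carries O8 and the tert-butyl group. C3 is the methylene end of the alkene, and C4 bears the trifluoromethyl group. Joining those ends closes a ring of five atoms, which runs O8, N7, C5, C3, C4. The step drawn here, read from left to right, is a 1,3-dipolar cycloaddition of a nitrone to an alkene. The saddle point on this path is the exo one, with the trifluoromethyl group as the reference.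

Some questions are open. How high is that saddle point? From which starting point is its height counted? And how far does the number move when the level of theory or the medium changes?

Any number needs a convention, so let us fix one. Unless something else is named, an energy here is an electronic energy at ωB97M-V/def2-TZVP on geometries from B3LYP-D3(BJ)/def2-SVP in the gas phase and a barrier is counted from the separated molecules. On that count the calculation finds a 9.6 kcal/mol barrier in electronic energy above the separated molecules at ωB97M-V/def2-TZVP//B3LYP-D3(BJ)/def2-SVP in the gas phase.

Now move the zero. The same saddle point also carries a 13.2 kcal/mol barrier in electronic energy above the complex of the two partners at ωB97M-V/def2-TZVP//B3LYP-D3(BJ)/def2-SVP in the gas phase. How far apart do the two zeros lie where the geometries were optimised? Counted from the complex of the two partners the barrier in electronic energy at B3LYP-D3(BJ)/def2-SVP in the gas phase is 6.1 kcal/mol higher than counted from the separated molecules. One caution: in a basis of this size each partner borrows the other's basis functions once the two are close, which lowers the complex and the transition state by a few kcal/mol against the separated molecules (basis-set superposition). Notice that the saddle point has stayed where it was, and we have moved only the point we measure from.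

Next, keep the structures and change the method that puts an energy on them. With the saddle point and the minima on both sides kept as optimised at B3LYP-D3(BJ)/def2-SVP, the barrier in electronic energy above the separated molecules in the gas phase comes to 4.0 kcal/mol at B3LYP-D3(BJ)/def2-SVP, 9.6 kcal/mol at B3LYP-D3(BJ)/def2-TZVP, 4.9 kcal/mol at M06-2X/6-31G(d), 5.9 kcal/mol at ωB97X-D/def2-SVP and 9.6 kcal/mol at ωB97M-V/def2-TZVP. Each value can also be held against the level that produced the geometries, one at a time. With B3LYP-D3(BJ)/def2-SVP as the reference, B3LYP-D3(BJ)/def2-TZVP//B3LYP-D3(BJ)/def2-SVP gives a barrier, counted from the separated molecules, that is 5.6 kcal/mol higher, in electronic energy in the gas phase. Next in line, with B3LYP-D3(BJ)/def2-SVP as the reference, M06-2X/6-31G(d)//B3LYP-D3(BJ)/def2-SVP moves the barrier, counted from the separated molecules, by no more than 0.9 kcal/mol, in electronic energy in the gas phase: the two values count as about the same. Then, with B3LYP-D3(BJ)/def2-SVP as the reference, ωB97X-D/def2-SVP//B3LYP-D3(BJ)/def2-SVP gives a barrier, counted from the separated molecules, that is 1.9 kcal/mol higher, in electronic energy in the gas phase.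

Last comes the surrounding medium. Going from the gas phase to a conductor-like polarizable continuum model of acetonitrile at B3LYP-D3(BJ)/def2-SVP, in electronic energy, raises the barrier, counted from the separated molecules, by 1.7 kcal/mol. With the second model of that solvent, going from the gas phase to the SMD (solvation model based on density) continuum model of acetonitrile at B3LYP-D3(BJ)/def2-SVP, in electronic energy, moves the barrier, counted from the separated molecules, by 0.4 kcal/mol: the two values count as about the same. Turning to the other solvent, going from the gas phase to a conductor-like polarizable continuum model of toluene at B3LYP-D3(BJ)/def2-SVP, in electronic energy, moves the barrier, counted from the separated molecules, by 0.9 kcal/mol: the two values count as about the same. With its second model, going from the gas phase to the SMD (solvation model based on density) continuum model of toluene at B3LYP-D3(BJ)/def2-SVP, in electronic energy, moves the barrier, counted from the separated molecules, by 0.5 kcal/mol: the two values count as about the same.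

And where does the step lead, once the ring `CC(C)(C)N1CC[C@H](C(F)(F)F)O1` stands? The step shows a reaction energy of -30.9 kcal/mol in electronic energy between the minima at the two ends of the path at ωB97M-V/def2-TZVP//B3LYP-D3(BJ)/def2-SVP in the gas phase. The path also carries a reaction energy of -25.4 kcal/mol in electronic energy between the minima at the two ends of the path at B3LYP-D3(BJ)/def2-SVP in the gas phase.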